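The chloro member: `C[CH2:6][OH:3].CC(C)(Cl)[CH:2]=[O:1]>>C[CH:6]=[O:3].CC(C)(Cl)[CH2:2][OH:1]`. The methoxy member: `C[CH2:6][OH:3].COC(C)(C)[CH:2]=[O:1]>>C[CH:6]=[O:3].COC(C)(C)[CH2:2][OH:1]`. The two reactions shown share their class: either one, taken from left to right as drawn, is an uncatalysed transfer of two hydrogens from an alcohol to a carbonyl group.

Both members have ethanol on the left-hand side and acetaldehyde on the right-hand side, and the atom labels run alike in each. The other molecule on the left is an aldehyde, with C2 double-bonded to O1. On the right it appears as a primary alcohol, with the former H6 on C2 and the former H3 on O1. Reading the drawing for both members at once, H6-C2 forms and H3-O1 forms, while H6-C6 breaks and O3-H3 breaks. C6-O3 rises to a double bond, and C2-O1 drops to a single bond.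

Now for the one group that is changed. C2 is attached to a carbon that bears two methyl groups and a third substituent: a chlorine atom in the chloro member, a methoxy group, attached through its oxygen, in the methoxy member. That substituent sits on the carbon next to C2, on the left-hand side and on the right-hand side alike. It stands on no atom whose bonds change, and the carbon that carries it keeps all its bonds.

A difference of 1.0 kcal/mol or less is too close to call; above that, the lower reaction energy is the more negative or less positive one; the structures of reactants and products were optimised once, in the gas phase, and both media use them; either member's reaction energy is a difference between the separate, relaxed molecules of the two sides: right-hand side less left-hand side; only the medium changes; the reaction energies stay electronic and at B3LYP-D3(BJ)/def2-SVP. In the gas phase the reaction energy of the chloro member is -4.9 kcal/mol and that of the methoxy member -4.2 kcal/mol: too close to call, the difference being 0.7 kcal/mol. In a conductor-like polarizable continuum model of acetonitrile the chloro member shows a reaction energy of -5.0 kcal/mol, the methoxy member one of -3.8 kcal/mol; the two differ by 1.2 kcal/mol, with the chloro member the lower. The methoxy member's reaction energy less the chloro member's equals the energy of an exchange on paper, in which the methoxy member's reaction runs forwards and the chloro member's backwards. The shifts from the gas phase to the conductor-like model of acetonitrile are -0.1 kcal/mol (the chloro member) and +0.4 kcal/mol (the methoxy member); the difference between the two changes by 0.5 kcal/mol, from +0.7 kcal/mol to +1.2 kcal/mol. For 242 pairs from 215 reactions of the class, by size, reaction energies shift by 0.8 kcal/mol in the median and differences change by 0.5 kcal/mol; eight in ten differences change by no more than 1.1 kcal/mol; 153 pairs can be ranked in the gas phase, and in the conductor-like model of acetonitrile the ranking is unchanged in 143, reversed in none and lost, as too close, in 10; this pair was itself counted. Given a further pair from this class, the difference in the gas phase is kept as the estimate in the conductor-like model of acetonitrile, with 1.1 kcal/mol either way covering eight cases out of ten; of the 153 ranked pairs the ranking survives in 143; single reaction energies are shifted more, but less than twice as much: 0.8 kcal/mol against 0.5 kcal/mol in the median; the counts compare one setting with the other and give no verdict on the continuum model. This pair's own difference changes by 0.5 kcal/mol between the two settings, within the rule's 1.1 kcal/mol; in the gas phase no lower member can be named, while in the conductor-like model of acetonitrile the chloro member lies lower.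

How often such an estimate holds was counted on some computed cases of the class; for further cases it may hold less often.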